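Notes to self on one step, so I can rebuild it later: `CN(C)C(=O)[C:4](=[CH2:9])[CH2:8][O:2][C:1](N(C)C)=[S:6]>>CN(C)C(=O)[C:4]([CH2:9][S:6][C:1](N(C)C)=[O:2])=[CH2:8]`.

The forecaster reasoned that swapping the thiocarbonyl for a carbonyl and a carbon-oxygen single bond for a carbon-sulfur single bond should be strongly downhill.

Now the left side, atom by atom. C1 carries the dimethylamino group, with a double bond to S6 and a single bond to O2. O2 is joined to the methylene carbon C8, and C8 is joined to C4. C4 carries the dimethylamide group and has a double bond to the methylene end C9. On the right side S6 is bonded to C9, O2 is the carbonyl oxygen on C1, and the carbon-carbon double bond lies between C4 and C8. S6-C9 forms and O2-C8 breaks in the same step. C1-O2 rises to a double bond, S6-C1 drops to a single bond, C8-C4 rises to a double bond and C4-C9 drops to a single bond.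

The step drawn here, read from left to right, is a concerted [3,3] rearrangement of an O-allylic thiono compound to the S-allylic thiolo compound.

The forecaster inferred from the downhill swap that the transition state should come early. It pictured the breaking carbon-oxygen bond stretched only moderately at that point and the forming carbon-sulfur bond still long. The forecaster pictured sulfur as large and soft, so its contact with C9 should begin at long range. That would also favour an early transition state on the forming side.

The forecaster reasoned that the barrier should hang on the two substituents. It reasoned that the dimethylamino group on C1 should make sulfur nucleophilic and should lower the barrier. It argued that the dimethylamide group on C4 should slightly dampen C9 toward sulfur (a mistake, since this π acceptor makes C9 more electrophilic) and should help delocalisation over the allyl-like fragment. On that basis, the forecaster judged that the two effects would roughly offset. The forecaster concluded with one figure for the barrier and one distance for each of the two bonds.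

Now the calculation. A word on the energies: barriers are counted from the reactant at its lowest located minimum; unless something else is named they are given in electronic energy with zero-point energy, in the gas phase, at ωB97M-V/def2-TZVP//B3LYP-D3(BJ)/def2-SVP. The climb for this step comes out as a barrier in electronic energy with zero-point energy above the reactant at its lowest located minimum at ωB97M-V/def2-TZVP//B3LYP-D3(BJ)/def2-SVP in the gas phase that comes to 32.0 kcal/mol. The blind forecast of 25.0 kcal/mol for the barrier in electronic energy with zero-point energy above the reactant at its lowest located minimum at ωB97M-V/def2-TZVP//B3LYP-D3(BJ)/def2-SVP in the gas phase came out 7.0 kcal/mol too low. Across the step as drawn, the calculation has a -12.7 kcal/mol reaction energy in electronic energy with zero-point energy between the separate, relaxed molecules of the two sides at ωB97M-V/def2-TZVP//B3LYP-D3(BJ)/def2-SVP in the gas phase. The path has a single stage.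

On to the saddle point. In the calculation the six atoms S6, C1, O2, C8, C4 and C9 form the ring there, and its shape is a chair. The breaking bond starts from an O2-C8 distance of 1.45 Å at the reactant end of the path and stands at an O2-C8 distance of 1.87 Å at the transition state in the optimised structure. The forecast of 2.05 Å for O2-C8 came out 0.18 Å too long. The forming bond ends at an S6-C9 distance of 1.85 Å at the product end of the path, and the saddle point has an S6-C9 distance of 2.59 Å at the transition state. The forecast of 2.55 Å for S6-C9 came out 0.04 Å too short, which counts as a hit.

Now the bonding: the bond orders are of Wiberg's kind, in the IAO basis and the charges are IAO charges, at B3LYP-D3(BJ)/def2-SVP. The two bonds drawn as changing stand at S6-C9 with a bond order of 0.30 at the transition state and O2-C8 with a bond order of 0.46. Around C1 the calculation has C1-O2 with a bond order of 1.30 and S6-C1 with a bond order of 1.29. Around C4 it has C8-C4 with a bond order of 1.30 and C4-C9 with a bond order of 1.53. On the oxygen, the charge goes from O2 with a charge of -0.36 e at the reactant end of the path to O2 with a charge of -0.44 e at the transition state. On the sulfur, it goes from S6 with a charge of -0.24 e at the reactant end of the path to S6 with a charge of -0.22 e at the transition state.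

How far have the bonds come? S6-C9 has made 31% of its change in bond order, and O2-C8 has made 49% of its change in bond order. The two forming and breaking bonds have made 40% of their change in bond order on average, with a synchronicity of 0.78 at the transition state. At the transition state, O2-C8 is further along than S6-C9. The blind forecast that the transition state would be early holds: this is an early transition state.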